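I start with what is drawn. `COc1ccc([C:1]2=[CH:9][CH2:4][N:3]2C(C)=O)cc1>>COc1ccc(/[C:1]([CH:9]=[CH2:4])=[N:3]\C(C)=O)cc1` On the left stands a four-membered ring: C1, C9, C4 and N3. I check the links one by one. C1 is joined to C9 by a double bond and to N3 by a single bond. C9 carries one hydrogen. C4 is a methylene carbon between C9 and N3. N3 carries an acetyl group. C1 carries a benzene ring with a methoxy group para to the ring bond. So the aryl group sits on the ring carbon next to N3, and the acetyl group sits on N3 itself.

On the right the ring is gone. The molecule is an open chain now, and a vinyl group made of C9 and C4 stands on C1. I read the change bond by bond. N3-C4 breaks. N3-C1 rises to a double bond. C9-C4 rises to a double bond. C1-C9 drops to a single bond. I count neighbours as a check. C1 has three on both sides: the aryl carbon, C9 and N3. N3 has three on the left, namely C1, C4 and the acetyl carbon, and two on the right. The aryl group stays on C1 and the acetyl group stays on N3. As drawn, from left to right, this step is a ring opening of N-acyl-2-azetines to N-acyl-1-azadienes.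

Two questions stay open for me: where the transition state lies and how high it stands. A third: how far N3-C4 has gone at that point. I fix my terms now. Unless something else is named, an energy here is an electronic energy at B3LYP-D3(BJ)/def2-SVP in the gas phase and a barrier is counted from the minimum at the reactant end of the path. Also, charges are IAO charges and bond orders are Wiberg bond orders in the IAO basis. The path runs in one stage.

I take N3-C4 as my thread and start from the reactant end. At 26% of the stretch of the path in which the bonds change, the electronic energy at B3LYP-D3(BJ)/def2-SVP in the gas phase is 24.9 kcal/mol above the minimum at the reactant end of the path, with N3-C4 at 1.80 Å (bond order 0.83).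

Where does the transition state lie? The transition state is reached at 57% of the stretch of the path in which the bonds change.

How high does it stand? The calculation gives a barrier of 35.2 kcal/mol in electronic energy above the minimum at the reactant end of the path at B3LYP-D3(BJ)/def2-SVP in the gas phase. Beside it I put a barrier of 37.3 kcal/mol in electronic energy above the minimum at the reactant end of the path at ωB97M-V/def2-TZVP//B3LYP-D3(BJ)/def2-SVP in the gas phase.

Is the transition state early, central or late? Early or late is judged here by the bond order: the breaking bond has come 48% of its way at the transition state (early under 40%, late over 60%), which makes it central; the place on the way, in per cent of the stretch, is a second measure.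

Where does N3-C4 reach the middle of its change? N3-C4 is half changed at 58% of the stretch of the path in which the bonds change.

I stay with N3-C4 and walk on. At 95% of the stretch of the path in which the bonds change, the electronic energy at B3LYP-D3(BJ)/def2-SVP in the gas phase is 21.9 kcal/mol above the minimum at the reactant end of the path, with N3-C4 at 2.29 Å (bond order 0.15). The point at 95% of that stretch is not the path's end: its energy stands 29.3 kcal/mol above the minimum at the product end of the path. The step has a reaction energy that comes to -7.4 kcal/mol in electronic energy between the minima at the two ends of the path at B3LYP-D3(BJ)/def2-SVP in the gas phase.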